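In `CO[C:9](C)=[C:4]=O.COC(OC)[CH:6]=[O:5]>>COC(OC)[C@@H:6]1[C@@:9](C)(OC)[C:4](=O)[O:5]1` two bonds have to be made: C9-C6 forms between the end carbon of the ketene and the aldehyde carbon, and C4-O5 forms between the central carbon of the ketene and the aldehyde oxygen. In exchange, C9-C4 drops to a single bond and C6-O5 drops to a single bond. On the ketene, C9 carries a methyl group and a methoxy group, and C4 carries nothing beyond its double bonds to C9 and to its own oxygen. The other molecule is an aldehyde: C6 is double-bonded to O5 and carries one hydrogen, and next to it stands a carbon bearing two methoxy groups and a hydrogen. The product has one new ring, a cyclic ester of four atoms: three carbons and one oxygen. In that ring C4 is now a carbonyl carbon bound to O5, and C9 and C6 are now both stereocentres, each drawn with a set configuration.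

43 reactions that we have computed ourselves make up a card (a summary in numbers, counted over reactions of one class) of this reaction's class: each is, as drawn, a [2+2] cycloaddition of a ketene with a carbonyl compound to a beta-lactone; all of them pair dichloroketene, or a ketene with a methyl group and a further group on its end carbon, with an aliphatic aldehyde. The level is ωB97M-V/def2-TZVP//B3LYP-D3(BJ)/def2-SVP in the gas phase, the energies are electronic, and a barrier counts from the separated molecules. The card's barriers have a median of 20.5 kcal/mol; eight of ten lie between 14.8 kcal/mol and 26.1 kcal/mol. How far the median of the others carries as an estimate, the members show: left out in turn and given it, they are missed by 3.4 kcal/mol on the mean; for 37% of them it lies within two kcal/mol. This reaction's own estimate, made without it, is 20.5 kcal/mol. This reaction's own calculation finds a barrier of 14.6 kcal/mol. Of the card's barriers eight in ten fill a range, and this one lies under its lower end. The estimate is 5.9 kcal/mol too high; this miss is larger than the card's mean error, 3.4 kcal/mol. At the saddle point, for C9-C6 the card's middle eight tenths run from 2.11 Å to 2.60 Å, the card's estimate is 2.39 Å, the calculated length 2.25 Å; for C4-O5 the card's middle eight tenths run from 1.58 Å to 2.08 Å, the card's estimate is 1.86 Å, the calculated length 2.07 Å.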